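Groups on and next to the reacting atoms first, read off the reaction as drawn: `COC/[CH:4]=[CH:2]/[CH:1]=[CH2:6].[CH2:7]=[CH2:5]>>COC[C@@H:4]1[CH:2]=[CH:1][CH2:6][CH2:7][CH2:5]1`. The step drawn here, read from left to right, is a Diels-Alder reaction.

The diene `[CH2:6]=[CH:1]/[CH:2]=[CH:4]/COC` is an open chain whose four reacting carbons run C4, C2, C1, C6, with double bonds between C4 and C2 and between C1 and C6, and a single bond between C2 and C1. C6 is a bare methylene end with two hydrogens. C1 and C2 carry one hydrogen each and no group. C4 is the substituted end: beside its hydrogen it bears a methoxymethyl group, a methylene joined through oxygen to a methyl. The ether oxygen stands one carbon out from C4 and is no reacting atom. As drawn, the double bond between C4 and C2 is trans, with the methoxymethyl group and C1 on opposite sides of it.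

The partner is ethene, `[CH2:7]=[CH2:5]`: C7 and C5, two methylene carbons joined by a double bond, with hydrogens alone on both.

Two bonds form: C6-C7 joins the bare end of the diene to one ethene carbon, and C4-C5 joins the substituted end to the other. C2-C4 drops to a single bond, C6-C1 drops to a single bond, and C7-C5 drops to a single bond. C1-C2 rises to a double bond. No atom leaves, and no bond of the side chain changes.

The product `COC[C@@H:4]1[CH:2]=[CH:1][CH2:6][CH2:7][CH2:5]1` is a cyclohexene, with a new six-membered carbon ring whose one double bond is C1-C2. C4 now bears the methoxymethyl group and one hydrogen as a ring carbon, and it is drawn as a stereocentre with one configuration.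

Electronic energies in the gas phase, barriers from the separated molecules; both levels on geometries from B3LYP-D3(BJ)/def2-SVP. This step's barrier is 15.6 kcal/mol at B3LYP-D3(BJ)/def2-SVP and 19.1 kcal/mol at B3LYP-D3(BJ)/def2-TZVP: it moves by +3.5 kcal/mol. Over 3,831 steps of the class, computed alike, that change has a median of +4.1 kcal/mol; its middle eight tenths run from +3.3 kcal/mol to +5.1 kcal/mol: this step lies inside that span. In eight of ten or more of these steps the class's median, added to the barrier at B3LYP-D3(BJ)/def2-SVP, gave the barrier at B3LYP-D3(BJ)/def2-TZVP to within 1.0 kcal/mol: on a next step of the class computed alike allow for that much. For this step the sum is 19.7 kcal/mol and the barrier at B3LYP-D3(BJ)/def2-TZVP 19.1 kcal/mol: 0.6 kcal/mol apart, within the allowance.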